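Start with what is drawn. `C[C@@H:3]1[O:6][C:7](=O)[CH2:9][CH:2]=[C:8]1Oc1ccccc1` is a six-membered ring made of C3, O6, C7, C9, C2 and C8. C3 carries a methyl group and one hydrogen, and it is bonded to the ring oxygen O6. O6 is joined to C7, the carbonyl carbon of the ester group. C9 is a methylene between C7 and C2. C2 and C8 share the ring's one double bond, and C8 carries the phenoxy group, right beside C3.

What has to change can be read off too. C9-C7 and C3-O6 break. C9-C2, C8-C3 and O6-C7 rise to double bonds, and C2-C8 drops to a single bond. Carbon dioxide leaves, and a diene stays behind. Both paths share this list of bonds. The fork lies in the geometry of the double bond between C8 and C3: the E-alkene path ends in `C=C/C(=C\C)Oc1ccccc1` and the Z-alkene path ends in `C=C/C(=C/C)Oc1ccccc1`.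

The forecaster judged that the electronics of the two paths would be the same. The forecaster pictured the opening ring as a nearly s-cis diene. On the E-alkene path the methyl group would end up cis to C2, on the inside of that diene. On the Z-alkene path it would stay on the outside, cis to the phenoxy group on C8. The forecaster thought that the aryl ring could rotate away, and that this contact would cost less than the inside position. The forecaster expected that the Z-alkene transition state would lie below the E-alkene one, and that the placement of the methyl group would set the size of the gap. It guessed a single figure for that gap as well.

What follows is electronic energy at ωB97M-V/def2-TZVP on geometries from B3LYP-D3(BJ)/def2-SVP in the gas phase wherever nothing else is named, with each barrier counted from the reactant at its lowest located minimum. As to the ordering of the two barriers, the blind forecast that the Z-alkene path would have the lower barrier holds: the barrier in electronic energy above the reactant at its lowest located minimum at ωB97M-V/def2-TZVP//B3LYP-D3(BJ)/def2-SVP in the gas phase on the E-alkene path, 51.4 kcal/mol, is higher than that on the Z-alkene path, 42.7 kcal/mol. The blind forecast of 3.0 kcal/mol for the gap by which the Z-alkene path would lie below the other, both barriers taken in electronic energy above the reactant at its lowest located minimum at ωB97M-V/def2-TZVP//B3LYP-D3(BJ)/def2-SVP in the gas phase, came out 5.7 kcal/mol too small.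

Side by side, the barrier in electronic energy above the reactant at its lowest located minimum at ωB97M-V/def2-TZVP//B3LYP-D3(BJ)/def2-SVP in the gas phase of the E-alkene path lies 8.7 kcal/mol above that of the Z-alkene path. The Z-alkene path is favoured over the E-alkene path, of the paths computed. For the complete step, from ring to separated products, the reaction energy in electronic energy between the separate, relaxed molecules of the two sides at ωB97M-V/def2-TZVP//B3LYP-D3(BJ)/def2-SVP in the gas phase on the Z-alkene path, 2.3 kcal/mol, is lower than that on the E-alkene path, 4.2 kcal/mol.

Now the transition states themselves. The bond orders are of Wiberg's kind, in the IAO basis and the charges are IAO charges, at B3LYP-D3(BJ)/def2-SVP. Along each path, the transition state is central in both paths. Two bonds break in each, C9-C7 and C3-O6, and the question is how far each has come. Taking the paths in turn, at the E-alkene transition state, C9-C7 is less advanced than C3-O6. Turning to the other path, C3-O6 is further along than C9-C7 at the Z-alkene transition state. Set next to each other, the two paths are about the same in the share of its change in bond order that C9-C7 has made, the share of its change in bond order that C3-O6 has made, the charge on C9, the charge on C3, the charge on O6 and the charge on C7, all at the transition state.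

For the method that produced the geometries, the barrier in electronic energy above the reactant at its lowest located minimum at B3LYP-D3(BJ)/def2-SVP in the gas phase on the E-alkene path, 43.7 kcal/mol, is higher than that on the Z-alkene path, 35.8 kcal/mol.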